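`O=[C:7]=[C:9](Cl)Cl.C1CC([CH:6]=[O:3])C1`

Two chlorine atoms sit on C9 of the ketene `O=[C:7]=[C:9](Cl)Cl`, and the remaining partner of C9 is C7, joined to it by a double bond. C7 is the central carbon of the ketene: it bears a second double bond, to the terminal oxygen, and no substituent. In the aldehyde `C1CC([CH:6]=[O:3])C1`, C6 bears one hydrogen, a double bond to O3 and a cyclobutyl group. That group is a saturated ring of four carbons, attached through one ring carbon. The reaction as drawn is `O=[C:7]=[C:9](Cl)Cl.C1CC([CH:6]=[O:3])C1>>O=[C:7]1[C:9](Cl)(Cl)[C@H:6](C2CCC2)[O:3]1`. The step drawn here, read from left to right, is a [2+2] cycloaddition of a ketene with a carbonyl compound to a beta-lactone.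

Each molecule offers two adjacent atoms to the step: C9 and C7 from the ketene, C6 and O3 from the aldehyde. Two bonds form. C9-C6 forms between the chlorine-bearing ketene carbon and the aldehyde carbon, and C7-O3 forms between the central ketene carbon and the aldehyde oxygen. In the same step, C9-C7 drops to a single bond and C6-O3 drops to a single bond. The double bond from C7 to the terminal oxygen is drawn on both sides of the arrow, and the carbon-chlorine bonds are also unchanged.

The product contains one new ring of four atoms, a lactone. Around this ring run C7, C9, C6 and O3. C7 now bears the exocyclic carbonyl oxygen and O3, and C9 bears its two chlorine atoms between C7 and C6. C6 bears hydrogen, the cyclobutyl group, O3 and C9, and it is drawn as a stereocentre of one configuration.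

The geometries come from B3LYP-D3(BJ)/def2-SVP; the barriers, electronic energies in the gas phase, count from the separated molecules. At B3LYP/def2-SVP this step's barrier is 16.8 kcal/mol, at B3LYP-D3(BJ)/def2-SVP 10.7 kcal/mol: a move by -6.1 kcal/mol. The 357 steps of its class computed alike show -5.8 kcal/mol in the median for that change, eight of ten between -7.6 kcal/mol and -4.4 kcal/mol: this step lies inside that span. What to allow for on a next step of this class computed alike: 1.8 kcal/mol around the barrier at B3LYP/def2-SVP with the class's median added, as in eight of ten or more of these steps. On this step itself 16.8 kcal/mol with the median added gives 11.0 kcal/mol, 0.3 kcal/mol from the 10.7 kcal/mol at B3LYP-D3(BJ)/def2-SVP: within that allowance.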